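`C/[N:6]=[N+:3](\C)[N-:2]C(=O)C(F)(F)F.COC(=O)C[C:1]#[CH:4]>>COC(=O)C[C:1]1=[CH:4][N:6](C)[N:3](C)[N:2]1C(=O)C(F)(F)F`

`CC(=O)[N-:2]/[N+:3](C)=[N:6]/C.COC(=O)C[C:1]#[CH:4]>>COC(=O)C[C:1]1=[CH:4][N:6](C)[N:3](C)[N:2]1C(C)=O`

Taken from left to right as drawn, the one reaction is a 1,3-dipolar cycloaddition of an azimine to an alkyne and so is the other.

The single change between the two structures is on N2: the trifluoroacetyl member carries a trifluoroacetyl group there and the acetyl member an acetyl group, with three fluorines in the one where the other has three hydrogens. On the left-hand side of each reaction stand two molecules. One is the azimine, a chain of three nitrogens, N6, N3 and N2. N6 bears a methyl group and is joined by a double bond to N3, which bears a methyl group and a formal positive charge; N3 is singly bonded to N2, which bears the changed group and a formal negative charge. The other molecule is the alkyne, common to both members: C4 is its terminal carbon, with one hydrogen, and C1 carries a methylene group bonded to the methyl ester. On the right-hand side stands one molecule, with a five-membered ring of C1, C4, N6, N3 and N2 and no formal charges. Two bonds form, N6-C4 and N2-C1, and these close the ring. No bond is lost outright: N6-N3, double on the left-hand side, is single on the right-hand side, and C4-C1, triple on the left-hand side, is double on the right-hand side. The changed group sits on N2, an atom whose bonds change, on both sides: its carbonyl carbon is bonded to N2 in the azimine and in the ring, and the atoms that differ stand on the carbon next to that carbonyl carbon.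

For both members the reaction energy is taken between the separate, relaxed molecules of the two sides, right-hand side less left-hand side; neither the kind of energy nor the medium changes: each number is an electronic reaction energy in the gas phase; a difference of 1.0 kcal/mol or less is too close to call; above that, the lower reaction energy is the more negative or less positive one; the four numbers rest on the structures optimised at B3LYP-D3(BJ)/def2-SVP.

The trifluoroacetyl member's reaction energy at M06-2X/def2-TZVP amounts to -61.8 kcal/mol, the acetyl member's to -65.7 kcal/mol; the difference comes to 3.9 kcal/mol, and the lower value belongs to the acetyl member.

At ωB97M-V/def2-TZVP the trifluoroacetyl member shows a reaction energy of -64.8 kcal/mol, the acetyl member one of -68.5 kcal/mol; the acetyl member's reaction energy is the lower of the two, by 3.7 kcal/mol.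

The difference, the acetyl member's reaction energy less the trifluoroacetyl member's, is itself a reaction energy: that of a formal exchange, the acetyl member's reaction run forwards and the trifluoroacetyl member's run backwards.

Putting ωB97M-V/def2-TZVP in place of M06-2X/def2-TZVP shifts the trifluoroacetyl member's reaction energy by -3.0 kcal/mol and the acetyl member's by -2.8 kcal/mol; the difference was -3.9 kcal/mol and becomes -3.7 kcal/mol: a change of 0.2 kcal/mol.

From 377 reactions of this class 570 pairs were formed and counted: a reaction energy shifts by 2.8 kcal/mol in the median, a difference by 0.3 kcal/mol (sizes only); eight in ten differences change by 0.7 kcal/mol at most; a lower member is named at M06-2X/def2-TZVP in 473 pairs; at ωB97M-V/def2-TZVP that member stays lower in 444, gives way in none, and the call is too close in 29; this pair is part of that count.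

On a further pair from this class, estimate the difference at ωB97M-V/def2-TZVP by the one at M06-2X/def2-TZVP; eight times out of ten the two lie within 0.7 kcal/mol; the ranking is kept in 444 of 473 ranked pairs; for a single reaction energy the median shift is 2.8 kcal/mol, two times the difference's 0.3 kcal/mol or more; whether either level is right in itself, these counts do not say.

This pair's own difference changes by 0.2 kcal/mol between the two settings, within the rule's 0.7 kcal/mol; at M06-2X/def2-TZVP as at ωB97M-V/def2-TZVP, the lower reaction energy belongs to the acetyl member.

How often such an estimate holds was counted on some computed cases of the class; for further cases it may hold less often.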